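Two bonds have to be made in `C[C:2](C)=[CH:5][CH:3]=[O:7].CS/[CH:8]=[CH:1]/C>>CS[C@@H:8]1[O:7][CH:3]=[CH:5][C:2](C)(C)[C@H:1]1C`: C2-C1 and O7-C8. Alongside them, C2-C5 drops to a single bond, C3-O7 drops to a single bond, C1-C8 drops to a single bond, and C5-C3 rises to a double bond. As drawn, from left to right, this step is a hetero-Diels-Alder reaction of a heterodiene with an alkene. The group on the alkene carbon without the donor sits under the heterodiene's two inner atoms, and the donor group on the alkene points away from them.

The drawn structures fix which atoms are involved. In the heterodiene, C2 carries two methyl groups and is joined by a double bond to C5, C5 is joined to C3, and C3 carries the oxygen O7 through a second double bond. In the alkene, C8 carries the sulfur of the methylthio group and C1 carries a methyl group. C2 and O7 are the two ends of the four-atom chain, and C1 and C8 are the atoms that bridge those ends. Joining them closes a six-membered ring that holds O7, C3, C5, C2, C1 and C8. In that ring, C8 carries both O7 and the sulfur, C2 keeps both methyl groups and is bonded to C1, and the one remaining double bond lies between C3 and C5. C8 and C1 become stereocentres, and the methyl group on C1 and the sulfur group on C8 stay on the ring.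

In what follows, the setting, unless another is named: electronic energy, B3LYP-D3(BJ)/def2-SVP, the gas phase, with a barrier measured from the complex of the two partners. The charges are IAO charges and the bond orders are of Wiberg's kind, in the IAO basis. Attention goes to the pair C2 and C1 and to the pair O7 and C8. At 25% of the stretch of the path in which the bonds change, the electronic energy at B3LYP-D3(BJ)/def2-SVP in the gas phase is 21.5 kcal/mol above the complex of the two partners, with C2-C1 at 2.28 Å (bond order 0.22), O7-C8 at 2.42 Å (0.10). How high is the barrier? The climb comes out as a 26.2 kcal/mol barrier at B3LYP-D3(BJ)/def2-SVP in the gas phase, in electronic energy, above the complex of the two partners, next to a 29.3 kcal/mol barrier at ωB97M-V/def2-TZVP//B3LYP-D3(BJ)/def2-SVP in the gas phase, in electronic energy, above the complex of the two partners.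

The path under study passes through the endo transition state, in which the reacting atoms form a ring of six atoms. Where does the transition state lie? The transition state comes at 44% of the stretch of the path in which the bonds change. Judged by how far the bond changes have come, the transition state is early. Do the two new bonds change together or one after the other? Along the path O7-C8 lags behind C2-C1. How far has each bond come? C2-C1 has made half of its change by 42% of the stretch of the path in which the bonds change, and O7-C8 has made half of its change by 65% of that stretch. The path has a single stage.

Then C2-C1 and O7-C8 are read once more. At 97% of the stretch of the path in which the bonds change, the electronic energy at B3LYP-D3(BJ)/def2-SVP in the gas phase is 2.6 kcal/mol below the complex of the two partners, with C2-C1 at 1.57 Å (bond order 0.94), O7-C8 at 1.58 Å (0.84). At 97% of that stretch the path is not yet at its end: the energy there lies 12.1 kcal/mol above the minimum at the product end of the path. The step has a reaction energy of -14.7 kcal/mol at B3LYP-D3(BJ)/def2-SVP in the gas phase, in electronic energy, between the minima at the two ends of the path.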